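`C[C:5](CN[CH:7]([OH:3])[CH2:4]N)=[O:6]`

Which bonds have to be made and broken at C4, C5, C7, O3, O6 and H3? Read them off the reaction: `C[C:5](CN[CH:7]([OH:3])[CH2:4]N)=[O:6]>>C[C:5](CN[CH:7]=[O:3])([OH:6])[CH2:4]N`. A carbon-carbon bond forms, a hydrogen-oxygen bond forms, a carbon-carbon bond breaks, a hydrogen-oxygen bond breaks, a carbon-oxygen single bond becomes a double bond and a carbon-oxygen double bond becomes a single bond: this pattern the step shares with the other members of its class, steps that start from one molecule, all from two public data sets, all recomputed at one level. The class takes in which changing bonds share an atom and leaves out all else in a structure; in size the members go up to 10 non-hydrogen atoms.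

What do you start from? One open chain with a ketone at one end: C5 carries a methyl group and the double bond to O6. C5 is also bonded to a methylene group, and that carbon to a nitrogen bearing one hydrogen. This nitrogen is bonded to C7. What does C7 carry? It has one hydrogen, the hydroxyl oxygen O3 with H3 on it, the nitrogen and C4. C4 is a methylene carbon with a primary amino group.

Now take the changes one pair at a time. C7-C4 breaks and C4-C5 forms. O3-H3 breaks and O6-H3 forms. C7-O3 rises to a double bond, and C5-O6 drops to a single bond. At the saddle point, C4, C5, O6, H3, O3 and C7 form a ring of six atoms.

What is new in the product? C5 now bears a hydroxyl group and C4 with its amino group, beside the methyl group and the methylene group it had. C7 now bears the double bond to O3, and with its hydrogen and the nitrogen it makes a formamide group.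

In this class one molecule passes through the saddle point; level, geometries and harmonic frequencies: B3LYP-D3(BJ)/def2-SVP; an ideal gas, 298.15 K, 1 atm; barriers count from the minimum at the reactant end of the path. Zero-point energy, thermal enthalpy and entropy all change on the way up; the first two changes, and minus the temperature times the third, make the electronic barrier a free energy of activation. -3.9 kcal/mol: that is the correction of this step, whose barrier is 62.4 kcal/mol in electronic energy and 58.5 kcal/mol in free energy. -2.6 kcal/mol is the median correction over 162 of the class's steps, and -4.0 kcal/mol to -1.5 kcal/mol holds four in five of them; the step told here lies inside that range. A margin of 1.4 kcal/mol around the electronic barrier less 2.6 kcal/mol took in at least four in five of these steps: keep it for a further step. On this step the rule predicts 59.8 kcal/mol, the calculation finds 58.5 kcal/mol, 1.3 kcal/mol away, inside the margin. With the geometries unchanged, a better level, ωB97M-V/def2-TZVP, gives this step an electronic barrier of 71.1 kcal/mol.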